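The nitrile oxide `Fc1ccc([C:1]#[N+:4][O-:7])cc1` and propyne, `C[C:8]#[CH:2]`, can join in two ways. In the nitrile oxide, C1 carries the fluorophenyl ring and is triply bonded to N4, which bears a formal positive charge. N4 is bonded in turn to O7, which bears a formal negative charge. In propyne, C8 carries the methyl group, C2 carries a hydrogen, and a triple bond joins the two. The ends of the nitrile oxide are C1 and O7, the ends of the alkyne are C8 and C2, and there are two ways of pairing them.

On the substituted carbon at carbon path, C1-C8 forms and O7-C2 forms: `Fc1ccc([C:1]#[N+:4][O-:7])cc1.C[C:8]#[CH:2]>>C[c:8]1[c:1](-c2ccc(F)cc2)[n:4][o:7][cH:2]1`. On the substituted carbon at oxygen path, C1-C2 forms and O7-C8 forms: `Fc1ccc([C:1]#[N+:4][O-:7])cc1.C[C:8]#[CH:2]>>C[c:8]1[o:7][n:4][c:1](-c2ccc(F)cc2)[cH:2]1`. Two bonds form on each path, and each closes a ring of five atoms from C1, N4, O7 and the two alkyne carbons. On the substituted carbon at carbon path the ring runs C1, C8, C2, O7, N4. On the substituted carbon at oxygen path it runs C1, C2, C8, O7, N4. C1-N4 and C8-C2 are triple bonds in the starting structures, and in both products they are bonds of the ring. The fluorophenyl ring stays on C1 and the methyl group stays on C8 throughout. The two products are therefore isomers: the methyl-bearing ring carbon stands next to C1 in `C[c:8]1[cH:2][o:7][n:4][c:1]1-c1ccc(F)cc1` and next to O7 in `Cc1cc(-c2ccc(F)cc2)no1`.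

Three questions are open. How far has each path come at its transition state? How high is each barrier? And what separates the two transition states?

For the progress of the bonds and the charges on the atoms, bond orders are Wiberg bond orders in the IAO basis and charges are IAO charges, at B3LYP-D3(BJ)/def2-SVP. As for the place of the saddle points along the two paths, the transition state is early in both paths. Each saddle point holds a ring of five reacting atoms, and on the substituted carbon at carbon path the two new bonds can be set against each other directly. In the calculation, at the transition state of the substituted carbon at carbon path, C1-C8 and O7-C2 are about equally far along. On the substituted carbon at oxygen path, the ring of five reacting atoms closes through C1-C2 and O7-C8.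

The next question is the height of each barrier. The level is ωB97M-V/def2-TZVP//B3LYP-D3(BJ)/def2-SVP in the gas phase, the energies are given in electronic energy and a barrier is counted from the separated molecules, unless something else is named. Set side by side in the calculation, from the substituted carbon at carbon path to the substituted carbon at oxygen path the barrier in electronic energy above the separated molecules at ωB97M-V/def2-TZVP//B3LYP-D3(BJ)/def2-SVP in the gas phase goes down by 1.8 kcal/mol, from 16.6 kcal/mol to 14.8 kcal/mol. On that gap, the substituted carbon at oxygen path is favoured over the substituted carbon at carbon path, of the paths computed.

What, then, separates the two saddle points? One question concerns the balance between the two forming bonds of each path. Computed for the two structures, the synchronicity at the transition state of the substituted carbon at carbon path, 0.95, is larger than that at the transition state of the substituted carbon at oxygen path, 0.82. Turning from balance to overall progress, the two paths are about the same in the mean share of their change in bond order that the two forming bonds have made and the charge on O7, all at the transition state.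

The three carbon atoms that enter new bonds offer a further contrast. The calculation has a charge of 0.01 e on C1 at the transition state of the substituted carbon at carbon path, a charge of -0.06 e on C8 and a charge of -0.18 e on C2. Beside these stand a charge of 0.03 e on C1 at the transition state of the substituted carbon at oxygen path, a charge of 0.03 e on C8 and a charge of -0.26 e on C2.

How do the two whole reactions compare, from the separate molecules to the isomeric rings? In the calculation, the reaction energy in electronic energy between the separate, relaxed molecules of the two sides at ωB97M-V/def2-TZVP//B3LYP-D3(BJ)/def2-SVP in the gas phase on the substituted carbon at oxygen path, -85.7 kcal/mol, is lower than that on the substituted carbon at carbon path, -81.4 kcal/mol. A last look goes to the method used for the geometries: the barrier in electronic energy above the separated molecules at B3LYP-D3(BJ)/def2-SVP in the gas phase on the substituted carbon at oxygen path, 10.6 kcal/mol, is lower than that on the substituted carbon at carbon path, 13.0 kcal/mol.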